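The forecaster thought of the charges as soon as it saw this drawing: `c1(O[C@@:9]([NH2+:3][C@@H](CCCCN)CN[C@H]2[C@@H]([C@@H](O)[C@]3([C@@H](N)C2)OC[C@@H](O)[C@@H](O)C3)O)([O-:10])OC(C)(C)C)ccccc1.[c:7]1(cccc[nH:4]1)=[O:6]>>[C@H]1([C@@H](CO[C@@]2(C1)[C@@H](N)C[C@@H](NC[C@H](CCCCN)[NH:3][C@@:9](Oc1ccccc1)(OC(C)(C)C)[OH:10])[C@H](O)[C@H]2O)O)O.c1cc[n:4][c:7]([OH:6])c1`. The change drawn is a proton relay via 2-pyridone that turns a zwitterionic tetrahedral adduct into the neutral one. In the pyridone, N4 carries H4 and is bonded to C7, which carries O6. In the substrate, N3 carries H3 and a positive charge and is bonded to C9, which carries O10 with a negative charge. O10-H4 and H3-O6 form, while N3-H3 and N4-H4 break. In the products, O10 carries the former H4 and O6 carries the former H3.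

The forecaster reasoned that a bare alkoxide beside an ammonium centre should be very unstable in the gas phase. It reasoned that collapsing this charge separation should release a great deal of energy, more than enough to pay for the tautomer change. It also judged the alkoxide to be by far the strongest base present. Little reorganisation should be needed, and the forecaster expected zero-point loss in the two moving protons to reduce the barrier further. For the geometry, the forecaster pictured the alkoxide pulling on H4, so that N4-H4 should be noticeably stretched. H4 would lie nearer N4 than O10. Negative charge building on the pyridone should make O6 more basic, and the forecaster reasoned that O6 would then draw H3 off N3. The forecaster expected H3-O6 to be not yet a full bond, with H3 closer to N3 or roughly shared.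

Both geometries and energies come from OrbMol v2, which is a neural network potential. Gas-phase free energy (298 K, 1 atm, low modes after Grimme) is meant, counted from the reactant-side minimum; at the start of the path the molecules form one complex. The calculation gives a barrier of 2.3 kcal/mol. The blind guess of 2.5 kcal/mol for the barrier lies 0.2 kcal/mol over the calculated value. For the step as a whole there is a reaction energy that comes to -0.7 kcal/mol between the two end minima, where the products remain together as one complex. At this level and between these minima, the step releases less energy than the forecaster expected. One arrangement and conformer of the partners was followed, and a lower one is not ruled out.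

The structure of the saddle point comes next. Wiberg bond orders are those of GFN2-xTB. Around H4, the optimised structure has O10-H4 with a bond order of 0.51 at the transition state and N4-H4 with a bond order of 0.36. Around H3, the corresponding values are H3-O6 with a bond order of 0.25 and N3-H3 with a bond order of 0.64. The two bonds to oxygen on the heavy atoms appear as C9-O10 with a bond order of 1.13 and O6-C7 with a bond order of 1.36.

The lengths give the same saddle point in ångström terms, set beside the two sides of the step. On the pyridone side, the reactants have N4-H4 at 1.04 Å at the path's start. The saddle point has N4-H4 measuring 1.35 Å at the saddle point. The forecast of 1.30 Å for N4-H4 is 0.05 Å shorter than the calculated value. On the substrate side, the reactants show N3-H3 of length 1.05 Å at the path's reactant end. The saddle point shows an N3-H3 length of 1.13 Å in the transition structure. N4-H4 at the saddle, 1.35 Å, is longer than N3-H3, 1.13 Å. For the oxygen that receives H4, the computed saddle point has an O10-H4 distance of 1.15 Å in the transition structure. The guess that H4 would lie nearer N4 than O10 therefore did not hold. The products have an O10-H4 distance of 0.99 Å in the path's last minimum. For the oxygen that receives H3, the products have H3-O6 of length 1.00 Å at the path's end. The saddle point has H3-O6 of length 1.41 Å at the transition state. The forecast of 1.35 Å for H3-O6 is 0.06 Å shorter than the calculated value. The potential mimics ωB97M-V in def2-TZVPD. To match DFT on like steps, the energy of the saddle point was lowered by three tenths of a kcal/mol.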